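Question: for the endo addition of `C=CC(=C)Cl` to `O=C1C=CC(=O)C(F)=C1`, how high is the barrier, how long are the two new bonds at the saddle point, and where on the path does that point lie?

The forecaster could see the drawn structures, the list of bonds that change, the level and the medium. It could see no energy, no length and no bond order from the calculation. The labelled reaction is `Cl[C:2]([CH:4]=[CH2:9])=[CH2:6].O=C1C=C(F)C(=O)[CH:3]=[CH:5]1>>O=C1C=C(F)C(=O)[C@H:3]2[CH2:6][C:2](Cl)=[CH:4][CH2:9][C@@H:5]12`. To fix the names, partner A is `[CH2:9]=[CH:4][C:2](=[CH2:6])Cl`, which bears C2, C4, C6 and C9, and partner B is `O=C1[CH:5]=[CH:3]C(=O)C(F)=C1`, which bears C3 and C5. Read off the drawing, C9-C5 forms and C6-C3 forms, and these two new bonds join the ends of the four-carbon chain of partner A to the two carbons of the unsubstituted ring double bond of partner B. C4-C2 rises to a double bond. C9-C4 drops to a single bond, C2-C6 drops to a single bond, and C5-C3 drops to a single bond. No bond breaks. At the saddle point the reacting atoms form a ring of six atoms. The chlorine stands on C2, next to C6, and the fluorine stands on the other double bond of the quinone ring, away from C3 and C5.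

The forecaster reasoned that the two carbonyl groups and the fluorine would make the quinone hungry for electrons, so that the chlorinated partner would do the giving. It thought that the lone pairs of the chlorine on C2 would enlarge the reacting lobe on C6 relative to C9. C6-C3 was therefore expected to be the shorter of the two new bonds at the saddle point, and C9-C5 was expected to be the longer. The forecaster judged C3 and C5 to be almost alike electronically, so the difference between the two lengths should stay small. For the barrier, the forecaster assumed a low electronic climb for such a pair, and it expected a further cost in free energy from bringing two molecules together in the gas phase. The forecaster pictured new bonds still much longer than finished single bonds, and it expected the saddle point to come early on that ground.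

Now the calculation, beginning with the geometry. The optimised saddle point has a single imaginary frequency of 436i cm-1, and the path has a single stage. At the end of the chain that lies beyond C4, the structure shows C9-C5 measuring 2.23 Å at the transition state. The forecast of 2.32 Å for C9-C5 was 0.09 Å too long, which counts as a hit. On the side next to the chlorine, the same structure has C6-C3 measuring 2.26 Å. For this second length, the forecast of 2.20 Å for C6-C3 was 0.06 Å too short, which counts as a hit. When the ring is closed, the path ends with C9-C5 measuring 1.53 Å at the product end of the path and C6-C3 measuring 1.55 Å.

The next question is how far the bonding has come at the saddle point. A word on terms: by bond order is meant the Wiberg bond order in the IAO basis, by charge the IAO charge, at B3LYP-D3(BJ)/def2-SVP. For the two new bonds, the bond order of C9-C5 at the transition state, 0.34, and that of C6-C3, 0.33, are about the same. The motion across the saddle point is shared between them: of the stretching of the two forming bonds in the imaginary mode, C9-C5 makes up 52%. Among the bonds of the old framework, the calculation finds a C4-C2 bond order of 1.34 at the transition state and a C5-C3 bond order of 1.43. As a measure of progress, on average the two forming bonds stand at 33% of their change in bond order. Concerning the position on the path, the blind forecast that the transition state would be early holds: the saddle point is early.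

Some charge passes between the molecules on the way: partner A has given up 0.16 e of charge at the transition state.

What remains is the height of the climb. The convention comes first: unless something else is named, an energy here is a free energy (harmonic, 1 atm) at PBE0-D3(BJ)/def2-SVP on geometries from B3LYP-D3(BJ)/def2-SVP in the gas phase, and a barrier is counted from the separated molecules. Split into its parts, the 20.1 kcal/mol of electronic energy to distort partner A, the 8.9 kcal/mol of electronic energy to distort partner B and the electronic interaction energy of -22.6 kcal/mol between them add up to the barrier of 6.4 kcal/mol in electronic energy above the separated molecules at B3LYP-D3(BJ)/def2-SVP in the gas phase. The product side lies at a -36.3 kcal/mol reaction energy in free energy (harmonic, 1 atm) between the separate, relaxed molecules of the two sides at PBE0-D3(BJ)/def2-SVP//B3LYP-D3(BJ)/def2-SVP in the gas phase. The climb itself comes out as a barrier in free energy (harmonic, 1 atm) above the separated molecules at PBE0-D3(BJ)/def2-SVP//B3LYP-D3(BJ)/def2-SVP in the gas phase that comes to 19.9 kcal/mol. Against that value, the blind forecast of 25.0 kcal/mol for the barrier in free energy (harmonic, 1 atm) above the separated molecules at PBE0-D3(BJ)/def2-SVP//B3LYP-D3(BJ)/def2-SVP in the gas phase was 5.1 kcal/mol too high. With the geometries unchanged, a better level, ωB97M-V/def2-TZVP, gives this step an electronic barrier of 13.4 kcal/mol. For steps of this kind ωB97M-V/def2-TZVP puts the reaction energy about 8 kcal/mol higher than PBE0-D3(BJ)/def2-SVP does, which would make it about -28 kcal/mol in free energy for this step.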